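How high is the barrier when the rings of this molecule swing past each other? Look at the drawing first: `[n:9]1[c:7](-[c:11]2[c:5]([NH:4][CH2:10]C3NCCN=3)ccc[cH:8]2)[n:6](nc1)[CH2:2]C`. What happens here is the passage of two joined aromatic rings through a common plane. Which bond is the axis? It is C7-C11, the bond joining a triazole ring to a benzene ring. The source of both energies and geometries is a neural network potential named OrbMol v2. Now read what hangs on those rings, and hold the labels in view, for the rest of this walk uses them. The ethyl group carries H2 on its ring-bound carbon. N4 carries H4 and leads through the methylene C10 to an imidazoline ring. What flanks the axis, then? Of the four atoms beside the axis, C5 bears a nitrogen substituent, C8 bears a hydrogen, N6 bears a methylene carbon and N9 is bare. The drawing leaves the passage itself open, and you have to ask about it. Which atoms meet as the rings go through? In the flat form N6 lines up with C8, and N9 with C5. And the other way round? The passage with N6 facing C5 was not computed. What does the shape do along the way? The twist of one ring against the other goes from about 55° at the outset to 1° at the top and to about 40° at the finish. At the top the torsion angle N6-C7-C11-C5 comes to 179°. What about the axis and the angle at its end? C7-C11 reads 1.48 Å at the top, against 1.47 Å at the outset and 1.47 Å at the finish. The angle N6-C7-C11 moves from 125° at the outset to 128° at the top and to 125° at the finish. How near do the passing atoms come? Where N6 passes C8, the nearest approach is H2···H8 at 1.87 Å. At the top, where N9 meets C5, N9···H4 is down to 1.85 Å. What does the side chain on the benzene ring do meanwhile? The group joined through C5-N4 turns as well. The potential stands in for ωB97M-V with def2-TZVPD. And the energies? The zero is the first minimum, with gas-phase electronic energy, unless said otherwise. The passage goes through a saddle point 3.4 kcal/mol above the start in electronic energy, and beside it you can write 4.2 kcal/mol as the free energy of activation at 298 K (low modes treated after Grimme). The barrier comes from a single starting conformer. How do the two ends of the path compare? End minus start is 0.3 kcal/mol in electronic energy, too little to call one the lower. In free energy at 298 K the end lies at 0.4 kcal/mol against the start.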